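What exactly comes apart in this ring, and what stands on each side of the step?

The groups on the reacting atoms can be read straight off the drawing: `CO[C:3]1(C)[CH2:8][C:6](=O)[CH2:7]1>>CO[C:3](C)=[CH2:7].O=[C:6]=[CH2:8]`. The step drawn here, read from left to right, is a [2+2] cycloreversion of a cyclobutanone to a ketene and an alkene.

Start with the reactant, `CO[C:3]1(C)[CH2:8][C:6](=O)[CH2:7]1`, whose ring holds four carbon atoms. C3 carries a methoxy group and a methyl group, and it has no hydrogen. C6 is the carbonyl carbon, doubly bonded to its oxygen. C7 and C8 are methylene carbons, and each of them links C3 to C6. On the product side stand two molecules. The alkene `[CH2:7]=[C:3](C)OC` has C3 at one end of its double bond and the methylene C7 at the other. The ketene `[CH2:8]=[C:6]=O` is a chain of oxygen, C6 and C8, with C6 doubly bonded to both neighbours. Of the ring bonds, C8-C3 breaks and C7-C6 breaks. C3-C7 rises to a double bond, and C8-C6 rises to a double bond.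

A reaction energy is the difference between the separate, relaxed molecules of the two sides; the two levels differ in how the energy is computed, not in the structures: the geometries are those of B3LYP-D3(BJ)/def2-SVP; the comparison is of electronic energies in the gas phase. At B3LYP-D3(BJ)/def2-SVP this step's reaction energy is 20.7 kcal/mol; at B3LYP-D3(BJ)/def2-TZVP it is 14.3 kcal/mol: a shift of -6.4 kcal/mol. In this class, with 53 steps counted, the shift has a median of -6.6 kcal/mol, eight of ten from -7.3 kcal/mol to -6.1 kcal/mol; this step, one of those counted, lies inside that span. For a further step in this class, take 6.6 kcal/mol off the value at B3LYP-D3(BJ)/def2-SVP, and the result estimates that step's reaction energy at B3LYP-D3(BJ)/def2-TZVP, allowing 0.7 kcal/mol, that span's farthest reach from its median; such a margin covers the move from one level to the other and says nothing of the error left at the second. Worked on this step, 20.7 kcal/mol less 6.6 kcal/mol makes 14.1 kcal/mol, against 14.3 kcal/mol at B3LYP-D3(BJ)/def2-TZVP; the two values lie 0.2 kcal/mol apart, inside the margin; without the median shift the two values lie 6.4 kcal/mol apart.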